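Bonds to make and break, named by atom label, come from this drawing: `[H]/[N:1]=[C:4](\O)C[C:3](=O)[NH2:8]>>O=[C:3]1C[C:4](O)([NH2:8])[NH:1]1`. The class of this step gathers steps that start from one molecule, drawn from a public data set and recomputed at one level, in each of which, as here, two carbon-nitrogen bonds form, a carbon-nitrogen bond breaks and a carbon-nitrogen double bond becomes a single bond. The class takes in which changing bonds share an atom and leaves out all else in a structure; in size the members go up to 10 non-hydrogen atoms.

C4-N8 and C3-N1 form, C3-N8 breaks and C4-N1 drops to a single bond, all in the same step. Reactant and product have the same atoms, so this is the isomerisation of one molecule. The starting molecule is an open chain, and read along it the heavy atoms run N1, C4, the methylene carbon, C3, N8. C3 is the carbon of a plain amide: it carries a double-bonded oxygen and the nitrogen N8, which has two hydrogens. C4 is the carbon of the imidic acid form of an amide: it carries a hydroxyl group and is double-bonded to N1, which has one hydrogen. At the saddle point C3, C4, N1 and N8 make up a ring of four atoms. What is new in the product is a four-membered ring of N1, C3, the methylene carbon and C4, which holds an amide link between C3 and N1. C4 now bears the hydroxyl group and N8, an amino group, on the same carbon as ring nitrogen N1.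

The two barriers are taken from the minimum at the reactant end of the path; one level serves throughout, B3LYP-D3(BJ)/def2-SVP in the gas phase, for geometries and harmonic frequencies too; in this class one molecule passes through the saddle point. Vibrations keep half a quantum each even at absolute zero: the zero-point energy; its change on the way to the saddle point goes into the barrier. -1.8 kcal/mol: that is the correction of this step, whose barrier is 80.7 kcal/mol in electronic energy and 78.9 kcal/mol with zero-point energy. -1.9 kcal/mol is the median correction over 97 of the class's steps, and -3.4 kcal/mol to -1.0 kcal/mol holds four in five of them; the step told here lies inside that range. For a further step of the class: its electronic barrier less 1.9 kcal/mol, margin 1.5 kcal/mol: enough in at least four of five counted steps. 80.7 kcal/mol less 1.9 kcal/mol leaves 78.8 kcal/mol; computed: 78.9 kcal/mol; the gap, 0.1 kcal/mol, lies inside the margin.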